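`c1n(Cc2ccccc2)c2[CH2:4][N:2]([C:8](/[CH:1]=[CH:7]/c3ccccc3)=[O:3])[C@H:6](Cc2n1)[C:5](=O)O`

A: The part that moves is the bond C8-N2, between the carbonyl carbon C8 of a cinnamoyl group and the ring nitrogen N2.

B: Show me the whole molecule.

A: Here it is: `c1n(Cc2ccccc2)c2[CH2:4][N:2]([C:8](/[CH:1]=[CH:7]/c3ccccc3)=[O:3])[C@H:6](Cc2n1)[C:5](=O)O`

B: What happens along that bond?

A: No bond forms or breaks: this is a turn about the bond from carbon to nitrogen of a tertiary amide. N2 sits in a ring fused to an imidazole, and that imidazole bears a benzyl group. N2 is bonded to the ring carbons C4 and C6, and C6 carries the carboxylic acid through C5. C8 holds O3 and the styryl arm through C1 and C7.

B: Where do the figures come from?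

A: Behind coordinates and energies stands OrbMol v2, a neural network potential. A blind forecast came before them, and I will let you retell it.

B: The forecaster saw a note on the starting form, the drawing and the kind of step, and no number. The forecaster took C8-N2 for a fully substituted amide whose partial double bond set the barrier, then adjusted that estimate for several factors. The styryl arm through C1 and C7 seemed to feed electron density into the carbonyl, which trimmed the gain from amide resonance, while the vinyl conjugation survived at the saddle point, leaving the barrier slightly under that of a simple acetamide. The acid on C6 looked likely to crowd the amide, probably from an axial seat, and the twisting and pyramidalizing nitrogen promised to relieve part of that strain. Before the turn C6 lay on the vinyl side, where the acid could not easily donate a hydrogen bond to O3, so the forecaster granted that form no special stabilization and thought the form after the turn might lie lower. At the saddle point the acid hydrogen might reach the freed nitrogen lone pair or the twisted carbonyl oxygen, which offered a little further help. The forecaster then committed to one barrier figure and to a stretch of the axis as resonance was lost.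

A: And the calculation?

B: Gas-phase electronic energy is meant, counted from the starting minimum. The calculation yields a 15.3 kcal/mol barrier. The barrier comes from a single starting conformer. The guess of 14.5 kcal/mol for the barrier turned out 0.8 kcal/mol too low.

A: How do the two ends compare?

B: The end minus the start comes to -0.9 kcal/mol, and the two count as level.

A: What was that source trained on?

B: OrbMol v2 stands in for ωB97M-V with def2-TZVPD.

A: What happens to the groups on N2?

B: C4 and C6 trade places: C4 is on the side of O3 before the turn, C6 after the turn. Before the turn the torsion O3-C8-N2-C4 is about 0°, at the saddle point 62°, after the turn about 170°. The torsion O3-C8-N2-C6 runs from about -160° before the turn to -67° in the transition structure and to about 10° after the turn. At the saddle point both groups on N2 lean toward O3, one on each face of the carbonyl plane.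

A: And the axis itself?

B: C8-N2 stands at 1.45 Å in the transition structure, against 1.37 Å before the turn and 1.38 Å after the turn. For the axis at the saddle point the guess, 1.45 Å, equals what was computed. C8-O3 goes from 1.22 Å before the turn to 1.21 Å at the saddle and to 1.22 Å after the turn.

A: What does the nitrogen do?

B: The angle sum at N2 goes from 357° before the turn to about 335° at the transition state and to 356° after the turn.

A: Does the styryl arm turn about C8-C1?

B: At the saddle point the twist about C8-C1 (zero when flat) comes to about 0°; it is about 10° before the turn and about 0° after the turn.

A: Does anything else move?

B: C5-C6 turns as well on the way.

A: Is this the only route for the turn?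

B: Just one of the two ways over the top was computed.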